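The bonds to be made and lost carry their atom labels in the reaction as drawn: `FC(F)(F)[C:2]#[N+:1][O-:9].C/[CH:4]=[N:7]/c1ccccc1>>C[C@@H:4]1[O:9][N:1]=[C:2](C(F)(F)F)[N:7]1c1ccccc1`.

The step drawn here, read from left to right, is a 1,3-dipolar cycloaddition of a nitrile oxide to an imine.

On the left stand two separate molecules, each neutral overall. The nitrile oxide `[O-:9][N+:1]#[C:2]C(F)(F)F` is a chain of three labelled atoms, C2, N1 and O9, with a triple bond C2-N1, a formal positive charge on N1 and a formal negative charge on O9. A trifluoromethyl group sits on C2. The imine `C/[CH:4]=[N:7]/c1ccccc1` has a double bond N7-C4. C4 bears a methyl group and one hydrogen, N7 bears a phenyl group, and the methyl and phenyl groups are drawn on opposite sides of that double bond.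

On the right stands one molecule, `C[C@@H:4]1[O:9][N:1]=[C:2](C(F)(F)F)[N:7]1c1ccccc1`, built on a five-membered ring that runs C4, O9, N1, C2, N7 and back to C4. The ring holds two carbons, two nitrogens and one oxygen, and the molecule is drawn with no formal charges.

Two bonds form: C2-N7 joins the nitrile carbon to the imine nitrogen, and O9-C4 joins the oxide oxygen to the imine carbon. No pair of atoms bonded on the left is drawn apart on the right; what is gone is multiple bonding. C2-N1 is a double bond on the right, its triple bond lost, and N7-C4 drops to a single bond. C4 is now a stereocentre, bonded to O9, N7, the methyl group and hydrogen, and one configuration is drawn.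

Reaction energies are differences between the separate, relaxed molecules of the two sides; one set of geometries, optimised at B3LYP-D3(BJ)/def2-SVP, serves both levels; the energies are electronic, in the gas phase.

This step's reaction energy reads -43.3 kcal/mol at B3LYP-D3(BJ)/def2-SVP and -36.8 kcal/mol at B3LYP-D3(BJ)/def2-TZVP; the shift is +6.5 kcal/mol.

Among the 74 steps counted for this class, the median shift is +5.4 kcal/mol and eight of ten fall between +4.2 kcal/mol and +6.8 kcal/mol; this step, one of those counted, lies inside that span.

With a further step of this class in hand, add 5.4 kcal/mol to the value at B3LYP-D3(BJ)/def2-SVP, and the result estimates that step's reaction energy at B3LYP-D3(BJ)/def2-TZVP; 1.4 kcal/mol is the margin (how far that span reaches from its median); the margin tells how well the one level can stand in for the other in this class, not how accurate either is.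

Applied to this step, the rule turns -43.3 kcal/mol into -37.9 kcal/mol (plus 5.4 kcal/mol); the calculation at B3LYP-D3(BJ)/def2-TZVP has -36.8 kcal/mol, 1.1 kcal/mol away, inside the margin. On the same geometries the more reliable ωB97M-V/def2-TZVP gives this step a reaction energy of -47.5 kcal/mol.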